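`c1(Br)ccc(OCCCCCN2C(=O)N(CC2)c2c[c:2](ncc2)[Cl:8])cc1.c1c[n-:4]cc1`

Look at C2-N4 and C2-Cl8 in the drawn reaction, `c1(Br)ccc(OCCCCCN2C(=O)N(CC2)c2c[c:2](ncc2)[Cl:8])cc1.c1c[n-:4]cc1>>c1[n:4](-[c:2]2cc(N3CCN(C3=O)CCCCCOc3ccc(cc3)Br)ccn2)ccc1.[Cl-:8]`: the one has to be made, the other has to be broken. As drawn, the step is an attack by an anionic nucleophile at a halogen-bearing aromatic carbon.

The substrate carries a six-membered aromatic ring with one ring nitrogen. C2 is the ring carbon right beside that nitrogen, and it bears Cl8. One ring carbon away from C2 stands the carbon that holds a nitrogen of the five-membered cyclic urea. The other urea nitrogen carries the five-carbon chain with its brominated aryl ether. The pyrrolide has its formal negative charge on N4, the atom that ends up on C2 in the product.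

That leaves some plain questions. How close are N4 and C2 in the transition state, and how stretched is C2-Cl8 there? How much bonding do the two contacts show? Which partner gives electrons? How high does the barrier lie, and where do the products lie?

For the bonding numbers, bond orders (Wiberg) and charges are from GFN2-xTB. The saddle point shows lengths of 1.98 Å for C2-N4 and 1.80 Å for C2-Cl8 in the transition structure, with a C2-N4 bond order of 0.40 and a C2-Cl8 bond order of 0.88. For comparison, the reactant has a C2-Cl8 separation of 1.74 Å in the path's first minimum, and the product has C2-N4 measuring 1.41 Å at the path's end.

Now the electrons. In the calculation, the pyrrolide has given up charge at the transition state, and the substrate has taken up charge at the transition state.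

Now the energy. For all that comes next, energies are gas-phase electronic energy, counted from the complex of both partners, save where noted. A neural network potential named OrbMol v2 produced the structures and energies. The calculation gives this step a barrier of 26.3 kcal/mol. For the products, the computed figure is a -41.4 kcal/mol reaction energy, from start to end of the path, where the products remain together as one complex. A single initial conformer lies behind the barrier. The potential was built to copy ωB97M-V/def2-TZVPD. To match DFT on steps of this kind, the energy of the saddle point was lowered by three tenths of a kcal/mol.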